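`Fc1cccc(/[CH:8]=[CH:9]/[CH2:2][SiH3:5])c1`

Si5-C8 forms and Si5-C2 breaks in this reaction as drawn: `Fc1cccc(/[CH:8]=[CH:9]/[CH2:2][SiH3:5])c1>>Fc1cccc([C@H:8]([CH:9]=[CH2:2])[SiH3:5])c1`. As drawn, from left to right, this step is a 1,3-silyl shift of an allylsilane.

What do you have on the left? You have a benzene ring with two substituents meta to each other: a fluorine atom and a chain of three carbons. C8 is the chain atom on the ring, and it bears one hydrogen. C8 is joined to C9 by a double bond, drawn trans, which places the ring and C2 on opposite sides of it. C9 also bears one hydrogen. C2 is a methylene group, and its fourth bond goes to Si5, the silicon of a silyl group with three hydrogens.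

Which atoms react? You need to watch four: Si5, C2, C9 and C8. Neither the ring bonds nor the carbon-fluorine bond appears among the changes, and Si5 keeps its three hydrogens.

Now follow the electron count through the chain. Si5-C2 breaks, and Si5-C8 forms. C9-C8 drops to a single bond, and C2-C9 rises to a double bond. That makes one bond formed and one broken, with one double bond exchanged for another. Both sides are neutral, and they are isomers.

What is new in the product, `[CH2:2]=[CH:9][C@H:8]([SiH3:5])c1cccc(F)c1`? C8 now carries four different groups: the fluorophenyl ring, the silyl group, C9 and one hydrogen. It is a stereocentre as drawn. C2 now ends the chain as a terminal methylene.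

Counted from the reactant at its lowest located minimum: electronic energies, gas phase, geometries from B3LYP-D3(BJ)/def2-SVP throughout. This step's barrier reads 50.0 kcal/mol at B3LYP/def2-SVP and 47.9 kcal/mol at B3LYP-D3(BJ)/def2-SVP, a move by -2.1 kcal/mol. Its class, 138 steps computed alike, has a median of -1.6 kcal/mol for that change, with eight of ten from -2.6 kcal/mol to -0.4 kcal/mol: this step lies inside that span. A next step of this class computed alike: its barrier at B3LYP/def2-SVP plus the class's median, give or take 1.2 kcal/mol, is what to expect at B3LYP-D3(BJ)/def2-SVP: it held in eight of ten or more of these steps. On this step itself 50.0 kcal/mol with the median added gives 48.4 kcal/mol, 0.5 kcal/mol from the 47.9 kcal/mol at B3LYP-D3(BJ)/def2-SVP: within that allowance; without the median added the miss is 2.1 kcal/mol; this step is one of the 138 steps counted.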